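`Fc1cc(F)cc([C:6]#[N+:5][S-:1])c1.FC(F)(F)[C:8]#[CH:3]`

Two bonds have to be made, C6-C3 and S1-C8, and none has to be broken, in the reaction `Fc1cc(F)cc([C:6]#[N+:5][S-:1])c1.FC(F)(F)[C:8]#[CH:3]>>Fc1cc(F)cc(-[c:6]2[n:5][s:1][c:8](C(F)(F)F)[cH:3]2)c1`. The left side shows two molecules. In `Fc1cc(F)cc([C:6]#[N+:5][S-:1])c1`, a difluorophenyl ring carries C6, C6 is joined by a triple bond to N5, and N5 carries the terminal sulfur S1; the formal charges are plus on N5 and minus on S1. In the alkyne `[CH:3]#[C:8]C(F)(F)F`, a triple bond joins C8, which carries the trifluoromethyl group, to C3, which carries a hydrogen. The three atoms C6, N5 and S1 form a chain, and the two new bonds tie its two ends to the two alkyne carbons: S1 goes to the carbon with the trifluoromethyl group, and C6 goes to the carbon with the hydrogen. The product `Fc1cc(F)cc(-[c:6]2[cH:3][c:8](C(F)(F)F)[s:1][n:5]2)c1` holds a new five-membered ring, linked by a single bond to the difluorophenyl ring. S1, N5, C6, C3 and C8 make up that new ring. C6-N5 and C3-C8, drawn as triple bonds on the left, stand as ring bonds on the right.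

The step drawn here, read from left to right, is a 1,3-dipolar cycloaddition of a nitrile sulfide to an alkyne.

Bond orders are Wiberg bond orders in the IAO basis. Several questions stay open. Does the path pass through one stage or several? Where on it does the transition state lie? Which of the two new bonds has come further there? How high is the climb, and what energy separates the two ends of the path?

What follows is electronic energy at B3LYP-D3(BJ)/def2-SVP in the gas phase wherever nothing else is named, with each barrier counted from the complex of the two partners. The gaps to watch along the path are those between C6 and C3 and between S1 and C8. 3% into the stretch of the path in which the bonds change, the electronic energy at B3LYP-D3(BJ)/def2-SVP in the gas phase stands at 7.5 kcal/mol above the complex of the two partners; C6-C3 is 2.65 Å long (bond order 0.06), S1-C8 is 2.93 Å long (0.08).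

The next place to look at is the top of the climb. On the shape of the whole profile, the path has a single stage. On the position of its maximum, the transition state comes at 24% of the stretch of the path in which the bonds change. Judged by how far the bond changes have come, the transition state is early. The climb to this transition state comes out as a barrier in electronic energy above the complex of the two partners at B3LYP-D3(BJ)/def2-SVP in the gas phase that comes to 10.3 kcal/mol, beside a barrier in electronic energy above the complex of the two partners at ωB97M-V/def2-TZVP//B3LYP-D3(BJ)/def2-SVP in the gas phase that comes to 11.5 kcal/mol. For the two new bonds at this geometry, S1-C8 and C6-C3 are about equally far along at the transition state.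

The same two bonds can be followed beyond the transition state. Where along the stretch does each one reach the middle of its change? In the calculation, C6-C3 is half changed at 47% of the stretch of the path in which the bonds change, and S1-C8 is half changed at 52% of that stretch.

The middle of the stretch is the next place to measure both gaps again. 50% into the stretch of the path in which the bonds change, the electronic energy at B3LYP-D3(BJ)/def2-SVP in the gas phase stands at 2.1 kcal/mol below the complex of the two partners; C6-C3 is 1.95 Å long (bond order 0.66), S1-C8 is 2.48 Å long (0.56). At 50% of that stretch the path is not yet at its end: the energy there lies 77.8 kcal/mol above the minimum at the product end of the path. The calculation gives a reaction energy of -79.9 kcal/mol in electronic energy between the minima at the two ends of the path at B3LYP-D3(BJ)/def2-SVP in the gas phase. This step's reaction energy is better taken from ωB97M-V/def2-TZVP, which on the same geometries gives -88.9 kcal/mol.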